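The groups on and next to the reacting atoms can be read off the labelled reaction `CO[C:4]1=[CH:8][C@H:3]2[C:1](=O)[O:10][C@@H:9]1[C:7](Br)=[C:6]2C>>CO[c:4]1[cH:8][cH:3][c:6](C)[c:7](Br)[cH:9]1.O=[C:1]=[O:10]`. The step drawn here, read from left to right, is a retro-Diels-Alder loss of carbon dioxide from the bicyclic adduct of a 2-pyrone and an alkyne. The reactant `CO[C:4]1=[CH:8][C@H:3]2[C:1](=O)[O:10][C@@H:9]1[C:7](Br)=[C:6]2C` is a bicyclic lactone with C3 and C9 as its bridgeheads, each carrying one hydrogen, and three bridges of two atoms join them. In the lactone bridge, C1 bears the carbonyl oxygen and is bonded to C3, while the ring oxygen O10 is bonded to C9. The second bridge runs from C3 through C8 and C4 to C9, with a double bond between C8 and C4; C4 carries the methoxy group. The third runs from C3 through C6 and C7 to C9, with a double bond between C6 and C7; C6 carries the methyl group and C7 the bromine atom. Two bonds break, C3-C1 and C9-O10, and the drawing shows no bond between atoms that were unbonded in the reactant. On the product side, `CO[c:4]1[cH:8][cH:3][c:6](C)[c:7](Br)[cH:9]1` is a substituted benzene whose ring consists of C4, C8, C3, C6, C7 and C9. Its partner `O=[C:1]=[O:10]` contains C1, O10 and the former carbonyl oxygen, and O10-C1 rises to a double bond. A reaction energy is the difference between the separate, relaxed molecules of the two sides; one set of geometries, optimised at B3LYP-D3(BJ)/def2-SVP, serves both levels; the energies are electronic, in the gas phase. For this step the calculation gives a reaction energy of -44.3 kcal/mol at B3LYP-D3(BJ)/def2-SVP and of -49.5 kcal/mol at B3LYP-D3(BJ)/def2-TZVP; the shift is -5.2 kcal/mol. Among the 367 steps counted for this class, the same change of level shifts the reaction energy by -5.2 kcal/mol in the median, by -6.1 kcal/mol to -4.8 kcal/mol in eight of ten; this step is among those counted and lies inside that span. With a further step of this class in hand, take 5.2 kcal/mol off the value at B3LYP-D3(BJ)/def2-SVP, and the result estimates that step's reaction energy at B3LYP-D3(BJ)/def2-TZVP, usually to within 0.9 kcal/mol (how far that span reaches from its median); the margin tells how well the one level can stand in for the other in this class, not how accurate either is. On this step -44.3 kcal/mol less 5.2 kcal/mol gives -49.5 kcal/mol, which is the value computed at B3LYP-D3(BJ)/def2-TZVP to the tenth.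

How often such an estimate holds was counted on some computed cases of the class; for further cases it may hold less often.

This step's reaction energy is better taken from ωB97M-V/def2-TZVP, which on the same geometries gives -40.8 kcal/mol.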